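Start with what the drawing alone allows. In `CC(C)/[CH:4]=[S+:7]/[O-:5]`, C4 carries an isopropyl group and is doubly bonded to S7; S7 bears the positive charge and holds O5, which bears the negative one. In `CO/[CH:9]=[CH:1]/C`, the double bond joins C9, which carries a methoxy group, to C1, which carries a methyl group. The open ends of the first molecule are C4 and O5, and the alkene offers C9 and C1. Which end meets which?

One pairing is `CC(C)/[CH:4]=[S+:7]/[O-:5].CO/[CH:9]=[CH:1]/C>>CO[C@H:9]1[C@H:4](C(C)C)[S:7][O:5][C@@H:1]1C`. There C4-C9 and O5-C1 form, and the ring of the product holds five atoms: C4, S7, O5, C1 and C9. The other pairing is `CC(C)/[CH:4]=[S+:7]/[O-:5].CO/[CH:9]=[CH:1]/C>>CO[C@H:9]1[O:5][S:7][C@@H:4](C(C)C)[C@@H:1]1C`, with C4-C1 and O5-C9 as the two new bonds. Each pairing comes in an endo and an exo form, with methyl as the reference group for these names, and that gives four paths to examine.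

Take the endo methyl-bearing carbon at oxygen path, which ends at `CO[C@@H:9]1[C@@H:1](C)[O:5][S:7][C@H:4]1C(C)C`. The endo methyl-bearing carbon at oxygen path: this sulfine has two forms, and this step starts from the one with the larger group on carbon across from the oxygen; its barrier and reaction energy count from that form alone. The exo methyl-bearing carbon at carbon path makes the bonds of the other pairing and ends at `CO[C@H:9]1[O:5][S:7][C@@H:4](C(C)C)[C@@H:1]1C`. The exo methyl-bearing carbon at carbon path: this sulfine has two forms, and this step starts from the one with the larger group on carbon across from the oxygen; its barrier and reaction energy count from that form alone. The exo methyl-bearing carbon at oxygen path again joins C4-C9 and O5-C1, and ends at `CO[C@H:9]1[C@H:1](C)[O:5][S:7][C@H:4]1C(C)C`. The exo methyl-bearing carbon at oxygen path: this sulfine has two forms, and this step starts from the one with the larger group on carbon across from the oxygen; its barrier and reaction energy count from that form alone. The endo methyl-bearing carbon at carbon path again joins C4-C1 and O5-C9, and ends at `CO[C@H]1OS[C@H](C(C)C)[C@@H]1C`. The endo methyl-bearing carbon at carbon path: this sulfine has two forms, and this step starts from the one with the larger group on carbon across from the oxygen; its barrier and reaction energy count from that form alone.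

None of this tells us what has to be known next. How far have the new bonds come at each transition state? How high is each barrier above the common zero? Does the choice of pairing count for as much as the choice between endo and exo? The bond orders are of Wiberg's kind, in the IAO basis, at B3LYP-D3(BJ)/def2-SVP.

What does the structure look like on the path named at the start? The optimised saddle point has lengths of 2.13 Å for C4-C9 and 2.22 Å for O5-C1 at the transition state of the endo methyl-bearing carbon at oxygen path. Lengths alone leave a doubt, and the bond orders speak to it. C4-C9 has covered 45% of the way to its product bond order, and O5-C1 has covered 32% of the way to its product bond order.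

And the next path in line? Its optimised saddle point has lengths of 2.11 Å for C4-C1 and 2.43 Å for O5-C9 at the transition state of the exo methyl-bearing carbon at carbon path. Again the bond orders come beside the lengths: C4-C1 has covered 44% of the way to its product bond order, and O5-C9 has covered 21% of the way to its product bond order.

Does the third path repeat the geometry of its partner pairing? The calculation has lengths of 2.12 Å for C4-C9 and 2.17 Å for O5-C1 at the transition state of the exo methyl-bearing carbon at oxygen path. As for the bond orders, C4-C9 has covered 45% of the way to its product bond order, and O5-C1 has covered 34% of the way to its product bond order.

The fourth path remains. Its saddle point shows lengths of 2.17 Å for C4-C1 and 2.39 Å for O5-C9 at the transition state of the endo methyl-bearing carbon at carbon path. On the bond orders, C4-C1 has covered 40% of the way to its product bond order, and O5-C9 has covered 21% of the way to its product bond order.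

Geometry gives no energy, and the barriers have to be brought in. Unless something else is named, barriers are counted from the separated molecules and given in electronic energy, in the gas phase, at ωB97M-V/def2-TZVP//B3LYP-D3(BJ)/def2-SVP. In rising order of the barrier in electronic energy above the separated molecules at ωB97M-V/def2-TZVP//B3LYP-D3(BJ)/def2-SVP in the gas phase: the exo methyl-bearing carbon at carbon path, 13.5 kcal/mol; the endo methyl-bearing carbon at carbon path, 14.8 kcal/mol; the endo methyl-bearing carbon at oxygen path, 22.2 kcal/mol, and the exo methyl-bearing carbon at oxygen path, 22.7 kcal/mol, about the same. The series has a range of 9.2 kcal/mol between the lowest and the highest value of the barrier in electronic energy above the separated molecules at ωB97M-V/def2-TZVP//B3LYP-D3(BJ)/def2-SVP in the gas phase in the series.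

What of the two paths that join C4 to C1? Here, the exo methyl-bearing carbon at carbon path is favoured over the endo methyl-bearing carbon at carbon path, of the paths computed. The barrier in electronic energy above the separated molecules at ωB97M-V/def2-TZVP//B3LYP-D3(BJ)/def2-SVP in the gas phase of the endo methyl-bearing carbon at carbon path lies 1.3 kcal/mol above that of the exo methyl-bearing carbon at carbon path. What separates the two exo paths? In the calculation, the barrier in electronic energy above the separated molecules at ωB97M-V/def2-TZVP//B3LYP-D3(BJ)/def2-SVP in the gas phase of the exo methyl-bearing carbon at carbon path lies 9.2 kcal/mol below that of the exo methyl-bearing carbon at oxygen path. And the exo path at carbon beside the endo path at oxygen? Here, the barrier in electronic energy above the separated molecules at ωB97M-V/def2-TZVP//B3LYP-D3(BJ)/def2-SVP in the gas phase of the endo methyl-bearing carbon at oxygen path lies 8.7 kcal/mol above that of the exo methyl-bearing carbon at carbon path.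

Where do the four saddle points stand on their paths? The transition state is early in all four paths. Within the two paths that join C4 to C1, which new bond has come further? At the transition state of the exo methyl-bearing carbon at carbon path, C4-C1 is further along than O5-C9, and at the transition state of the endo methyl-bearing carbon at carbon path, O5-C9 is less advanced than C4-C1.

One quantity is still missing, the energy of the products. In rising order of the reaction energy in electronic energy between the separate, relaxed molecules of the two sides at ωB97M-V/def2-TZVP//B3LYP-D3(BJ)/def2-SVP in the gas phase: the endo methyl-bearing carbon at carbon path, -41.2 kcal/mol, and the exo methyl-bearing carbon at carbon path, -41.0 kcal/mol, about the same; the endo methyl-bearing carbon at oxygen path, -35.4 kcal/mol; the exo methyl-bearing carbon at oxygen path, -33.3 kcal/mol. Does the reaction energy go along with the barrier here?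

Among the four paths, in every pair that differs in both, the lower barrier in electronic energy above the separated molecules at ωB97M-V/def2-TZVP//B3LYP-D3(BJ)/def2-SVP in the gas phase goes with the lower reaction energy between the separate, relaxed molecules of the two sides; in one further pair the barrier differs though the reaction energy does not.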